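In the diene `C/[CH:8]=[CH:5]/[CH:3]=[CH2:7]` a methyl group stands on C8, at one end of the chain, and C7 at the other end is a methylene end. In the alkyne `CN(C)C(=O)[C:9]#[CH:6]` a dimethylamide group stands on C9, and C6 carries a hydrogen. The step as drawn is `C/[CH:8]=[CH:5]/[CH:3]=[CH2:7].CN(C)C(=O)[C:9]#[CH:6]>>CN(C)C(=O)[C:9]1=[CH:6][CH2:7][CH:3]=[CH:5][C@H:8]1C`. Two bonds form: C7-C6 joins the two ends that carry only hydrogen, and C8-C9 joins the two carbons that carry the groups. In the same step C3-C5 rises to a double bond, C7-C3 and C5-C8 each drop to a single bond, and the triple bond C6-C9 becomes a double bond. The product has a six-membered carbon ring with the methyl group on C8 and the dimethylamide group on C9.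

The step drawn here, read from left to right, is a Diels-Alder reaction with an alkyne as the dienophile. Turning an acyl group about its bond to the alkyne carbon can give more than one saddle point, and only one of them is given here, so its barrier is not shown to be the lowest; a check of eight reactions of amide, aldehyde, trifluoromethyl ketone and diester alkynes (b3lyp-d3bj with def2-svp, up to five starts each) found two to four, the two lowest about the same in height on six, close on two.

The saddle point given here and the minima on both sides were optimised at B3LYP-D3(BJ)/def2-SVP, and at this saddle point the reacting atoms form a ring of six atoms. How high does the saddle point stand at the level of its own geometry? And what do other levels give on those geometries? For all that comes next, unless something else is named, an energy here is an electronic energy at B3LYP-D3(BJ)/def2-SVP in the gas phase and a barrier is counted from the separated molecules. The calculation gives a barrier of 10.7 kcal/mol in electronic energy above the separated molecules at B3LYP-D3(BJ)/def2-SVP in the gas phase. For the step as a whole, this level has a reaction energy that comes to -64.8 kcal/mol in electronic energy between the separate, relaxed molecules of the two sides at B3LYP-D3(BJ)/def2-SVP in the gas phase.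

Three further levels are single points on those geometries. Next in line is B3LYP/def2-SVP, which leaves out the dispersion term. Its single point yields a barrier of 21.4 kcal/mol in electronic energy above the separated molecules at B3LYP/def2-SVP//B3LYP-D3(BJ)/def2-SVP in the gas phase. Between the two sides of the step stands a reaction energy that comes to -55.5 kcal/mol in electronic energy between the separate, relaxed molecules of the two sides at B3LYP/def2-SVP//B3LYP-D3(BJ)/def2-SVP in the gas phase. Put as a shift, at B3LYP-D3(BJ)/def2-SVP, in electronic energy, the D3(BJ) dispersion term lowers the barrier, counted from the separated molecules, by 10.7 kcal/mol.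

Then comes PBE0-D3(BJ)/def2-SVP. For the saddle point, the computed figure is a barrier of 9.1 kcal/mol in electronic energy above the separated molecules at PBE0-D3(BJ)/def2-SVP//B3LYP-D3(BJ)/def2-SVP in the gas phase. The two sides of the step are separated by a reaction energy that comes to -74.7 kcal/mol in electronic energy between the separate, relaxed molecules of the two sides at PBE0-D3(BJ)/def2-SVP//B3LYP-D3(BJ)/def2-SVP in the gas phase. Against the level of the geometry, going from B3LYP-D3(BJ)/def2-SVP to PBE0-D3(BJ)/def2-SVP//B3LYP-D3(BJ)/def2-SVP, in electronic energy in the gas phase, lowers the barrier, counted from the separated molecules, by 1.6 kcal/mol.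

The remaining level is ωB97X-D/def2-SVP. Its single point on the saddle point comes out as a barrier of 14.8 kcal/mol in electronic energy above the separated molecules at ωB97X-D/def2-SVP//B3LYP-D3(BJ)/def2-SVP in the gas phase. For the step as a whole, the result is a reaction energy that comes to -71.1 kcal/mol in electronic energy between the separate, relaxed molecules of the two sides at ωB97X-D/def2-SVP//B3LYP-D3(BJ)/def2-SVP in the gas phase. Against the level of the geometry once more, going from B3LYP-D3(BJ)/def2-SVP to ωB97X-D/def2-SVP//B3LYP-D3(BJ)/def2-SVP, in electronic energy in the gas phase, raises the barrier, counted from the separated molecules, by 4.1 kcal/mol. Outside that comparison, for steps of this kind the more reliable ωB97M-V/def2-TZVP puts the reaction energy about 6 kcal/mol higher than ωB97X-D/def2-SVP does, which would make it about -65 kcal/mol for this step. ωB97M-V/def2-TZVP also gives this step a barrier of 17.4 kcal/mol.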